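Notes to self, reading the drawing first: `COC(=O)[c:10]1[n:7][n:8][cH:5][n:6][n:11]1.CC(C)[C:4]#[CH:3]>>COC(=O)[C@@:10]12[N:7]=[N:8][C@@H:5]([N:6]=[N:11]1)[CH:3]=[C:4]2C(C)C`. C10 carries the methyl ester group and sits in the six-membered ring between N7 and N11. C5, across the ring, carries hydrogen and sits between N6 and N8. On the other molecule, C4 bears the isopropyl group and C3 bears hydrogen, with a triple bond between them. The drawn product joins the ester-bearing ring carbon to the isopropyl-bearing carbon, so C10-C4 forms. The hydrogen-bearing carbons meet as well, and C5-C3 forms. In the drawn product, C4-C3 is a double bond, and N7-N8 and N11-N6 are double bonds too.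

The step drawn here, read from left to right, is a Diels-Alder reaction of an azine with an alkyne.

The saddle point and the minima on both sides were optimised at B3LYP-D3(BJ)/def2-SVP. Every other level here is a single point on those structures. How high is the barrier to closing C10-C4 and C5-C3? What energy separates the two sides of the step? And how far does each number differ from level to level?

The setting, unless another is named: electronic energy, B3LYP-D3(BJ)/def2-SVP, the gas phase, with a barrier measured from the separated molecules. For the climb to the saddle point, the calculation has a barrier that comes to 8.4 kcal/mol above the separated molecules, in electronic energy at B3LYP-D3(BJ)/def2-SVP in the gas phase. Between the two sides stands a -43.5 kcal/mol reaction energy between the separate, relaxed molecules of the two sides, in electronic energy at B3LYP-D3(BJ)/def2-SVP in the gas phase.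

Now the single points, one at a time. The climb comes out as a barrier that comes to 12.2 kcal/mol above the separated molecules, in electronic energy at M06-2X/6-311+G(d,p)//B3LYP-D3(BJ)/def2-SVP in the gas phase. For the step as a whole, the entry is a -42.1 kcal/mol reaction energy between the separate, relaxed molecules of the two sides, in electronic energy at M06-2X/6-311+G(d,p)//B3LYP-D3(BJ)/def2-SVP in the gas phase. Set against B3LYP-D3(BJ)/def2-SVP, M06-2X/6-311+G(d,p)//B3LYP-D3(BJ)/def2-SVP raises the barrier, counted from the separated molecules, by 3.8 kcal/mol; both barriers are in electronic energy in the gas phase.

The next single point keeps that basis set and pairs it with another functional. Here the saddle point stands at a barrier that comes to 13.8 kcal/mol above the separated molecules, in electronic energy at ωB97X-D/6-311+G(d,p)//B3LYP-D3(BJ)/def2-SVP in the gas phase. The two sides are separated by a -42.8 kcal/mol reaction energy between the separate, relaxed molecules of the two sides, in electronic energy at ωB97X-D/6-311+G(d,p)//B3LYP-D3(BJ)/def2-SVP in the gas phase. Set against B3LYP-D3(BJ)/def2-SVP, ωB97X-D/6-311+G(d,p)//B3LYP-D3(BJ)/def2-SVP raises the barrier, counted from the separated molecules, by 5.4 kcal/mol; both barriers are in electronic energy in the gas phase.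

The last single point pairs another functional with another basis set. The same saddle point now comes with a barrier that comes to 14.2 kcal/mol above the separated molecules, in electronic energy at ωB97M-V/def2-TZVP//B3LYP-D3(BJ)/def2-SVP in the gas phase. The step as a whole carries a -42.7 kcal/mol reaction energy between the separate, relaxed molecules of the two sides, in electronic energy at ωB97M-V/def2-TZVP//B3LYP-D3(BJ)/def2-SVP in the gas phase. Set against B3LYP-D3(BJ)/def2-SVP, ωB97M-V/def2-TZVP//B3LYP-D3(BJ)/def2-SVP raises the barrier, counted from the separated molecules, by 5.8 kcal/mol; both barriers are in electronic energy in the gas phase.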